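In `CO[C:4]1=[CH:9][C:1](=O)[C@H:6]1c1ccco1>>CO/[C:4]([CH:9]=[C:1]=O)=[CH:6]\c1ccco1`, the one bond that has to break is C1-C6, and each bond to be made is a second bond between atoms already joined, at C1-C9 and at C4-C6. The step drawn here, read from left to right, is an electrocyclic ring opening of a cyclobutenone to a vinylketene. The reactant holds a four-membered ring of carbon atoms, running C1, C9, C4, C6 and back to C1. C1 is the ring's ketone carbon and bears the exocyclic oxygen. C4 and C9 share the ring double bond; C4 carries the methoxy group and C9 a hydrogen. C6 is a stereocentre with a hydrogen and a furan ring, joined through the furan carbon next to its oxygen. The bond that breaks therefore links the ketone carbon to the furan-bearing carbon. With C1-C6 gone, the product is an open chain. C1-C9 rises to a double bond, and C1 now bears double bonds to C9 and to its oxygen, the ketene unit. C9-C4 drops to a single bond. C4-C6 rises to a double bond, across which the methoxy group and the furan ring stand cis as drawn. Counted from the minimum at the reactant end of the path: electronic energies, gas phase, geometries from B3LYP-D3(BJ)/def2-SVP throughout. This step's barrier reads 21.3 kcal/mol at M06-2X/def2-TZVP and 22.7 kcal/mol at ωB97M-V/def2-TZVP, a move by +1.4 kcal/mol. The 96 steps of its class computed alike show +0.9 kcal/mol in the median for that change, eight of ten between +0.6 kcal/mol and +1.5 kcal/mol: this step lies inside that span. Add the class's median to a barrier at M06-2X/def2-TZVP: in eight of ten or more of these steps the sum lay within 0.6 kcal/mol of the barrier at ωB97M-V/def2-TZVP; on a next step of the class allow for as much. Left as it stands, this step's 21.3 kcal/mol at M06-2X/def2-TZVP lies 1.4 kcal/mol from its barrier at ωB97M-V/def2-TZVP; the sum with the median, 22.2 kcal/mol, is 0.5 kcal/mol off, within the allowance. The 96 steps counted include this step.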